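Start with what you can read off the drawing: `N#Cc1ccc([N:7]=[N+:9]=[N-:6])cc1.N#C/[CH:4]=[CH:2]/C#N>>N#Cc1ccc([N:7]2[N:9]=[N:6][C@@H:2](C#N)[C@@H:4]2C#N)cc1`. On the alkene, C2 and C4 each carry a cyano group. On the azide, N7 carries the aryl ring, and N6 stands at the open end of the chain. Which bonds must form? N7-C4 and N6-C2, two new bonds that close a ring of five atoms.

Now make the one change: replace the azide by `COc1ccc([N:7]=[N+:9]=[N-:6])cc1` and keep the partner `N#C/C=C/C#N`. Where does the change sit? It sits at the para position of the ring on N7, and it touches no atom that gains a bond. A cyano group gives way to a methoxy group there.

What should that do? The forecaster reasoned that two cyano groups on the reacting carbons would leave the alkene short of electrons, with its empty orbital low. The filled orbital of the azide should donate into that empty orbital, and anything feeding the azide should strengthen the donation. A methoxy group would push density through the ring into the azide. A cyano group would pull density away, and that should weaken the donation. The forecaster judged that the ring would damp the effect. The forecaster expected the 4-methoxyphenyl member to have the lower barrier, and it expected a clear but moderate gap.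

Unless something else is named, barriers are counted from the separated molecules and given in electronic energy, in the gas phase, at ωB97M-V/def2-TZVP//B3LYP-D3(BJ)/def2-SVP. The blind forecast that the 4-methoxyphenyl member would have the lower barrier holds: the barrier in electronic energy above the separated molecules at ωB97M-V/def2-TZVP//B3LYP-D3(BJ)/def2-SVP in the gas phase for the 4-cyanophenyl member, 19.8 kcal/mol, is higher than that for the 4-methoxyphenyl member, 16.6 kcal/mol. As for the size of the gap, the blind forecast of 2.0 kcal/mol for the gap by which the 4-methoxyphenyl member would lie below the other, both barriers taken in electronic energy above the separated molecules at ωB97M-V/def2-TZVP//B3LYP-D3(BJ)/def2-SVP in the gas phase, came out 1.2 kcal/mol too small, which counts as a hit. Side by side, the barrier in electronic energy above the separated molecules at ωB97M-V/def2-TZVP//B3LYP-D3(BJ)/def2-SVP in the gas phase of the 4-cyanophenyl member lies 3.2 kcal/mol above that of the 4-methoxyphenyl member.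

Now look at each transition state. How long are the two forming bonds? N6-C2 at the transition state of the 4-cyanophenyl member, 2.08 Å, is longer than N7-C4, 2.03 Å, and N6-C2 at the transition state of the 4-methoxyphenyl member, 2.07 Å, is longer than N7-C4, 2.03 Å.

How far has each bond come? Bond orders are Wiberg bond orders in the IAO basis, at B3LYP-D3(BJ)/def2-SVP. N6-C2 and N7-C4 are about equally far along at the transition state of the 4-cyanophenyl member, and at the transition state of the 4-methoxyphenyl member, N6-C2 and N7-C4 are about equally far along. Where on the path do you find the saddle point? The transition state is central in both members. Now set the two members against each other: the two members are about the same in the N7-C4 distance, the N6-C2 distance, the mean share of their change in bond order that the two forming bonds have made and the synchronicity, all at the transition state.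

Where does the step end? The reaction energy in electronic energy between the separate, relaxed molecules of the two sides at ωB97M-V/def2-TZVP//B3LYP-D3(BJ)/def2-SVP in the gas phase for the 4-cyanophenyl member, -20.1 kcal/mol, is higher than that for the 4-methoxyphenyl member, -21.3 kcal/mol.

Finally, go back to the barriers and take them at the level of the geometries. The barrier in electronic energy above the separated molecules at B3LYP-D3(BJ)/def2-SVP in the gas phase for the 4-cyanophenyl member, 15.2 kcal/mol, is higher than that for the 4-methoxyphenyl member, 12.2 kcal/mol.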